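How high is the barrier of the step `c1cc(c(C(F)(F)F)cc1C(=O)Nc1ccc(cc1)O[c:1]1[cH:7][cH:6]c(c(C(=O)N)c1)N)Cl.[CH3:3]>>[CH3:3][C@@H:7]1[C:1](=CC(C(N)=O)=C(N)[CH:6]1)Oc1ccc(cc1)NC(c1ccc(Cl)c(C(F)(F)F)c1)=O`, and how long is C7-C3 at its transition state? The forecaster could see the two structures and the bonds that change, and it could see no number from the calculation. In kind, the step is an attack of a small carbon radical at a carbon of a six-membered aromatic ring. In the substrate C7 carries one hydrogen and lies between C1, which bears the aryloxy group, and C6. C6 lies next to the carbon bearing the amino group, and the same ring bears a carboxamide group beside that amino group. In the product C7 carries hydrogen and the methyl carbon C3, and C7-C3 is the new bond.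

The forecaster reasoned that C7 would turn from flat to tetrahedral and give a cyclohexadienyl radical. It reasoned that the step would cost the ring its intact state and gain a carbon-carbon sigma bond. It expected an early transition state with the methyl carbon kept at a distance from the ring. The forecaster expected the spin in the product to spread over C6, C1 and the carbon bearing the carboxamide group. It thought that the carbonyl of that group could delocalise the spin and that the aryloxy oxygen could offer a lone pair. It expected the amino group to help the radical little. The forecaster assumed that polar effects would be small. The forecaster judged that plain benzene would offer a reference barrier. It argued that the spin delocalisation and some dispersion attraction from the large substrate should bring the value here below that reference. It guessed a value for the barrier and a length for C7-C3 in the transition state.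

The measure is gas-phase electronic energy, from the separated molecules. The neural network potential OrbMol v2 produced the energies and geometries. For the step as drawn, the calculation yields a 7.2 kcal/mol barrier. The blind guess of 7.2 kcal/mol for the barrier proved right to the printed digit. The same step has a reaction energy of -19.7 kcal/mol, between the separated, relaxed molecules of both sides. One starting conformer lies behind the barrier.

Now the geometry. Around C7 the ring shows C7-C6 measuring 1.38 Å at the path's start and C1-C7 at 1.39 Å at the reactant end. Next stand C7-C6 at 1.40 Å at the saddle and C1-C7 at 1.41 Å at the saddle point. Then come C7-C6 at 1.49 Å at the product end of the path and C1-C7 at 1.49 Å in the path's last minimum. The new bond itself measures C7-C3 at 1.54 Å at the product end. The length in the question is C7-C3 at 2.21 Å at the saddle. The guess of 2.31 Å for C7-C3 came out 0.10 Å too long. The potential was trained to match ωB97M-V with def2-TZVPD. A correction fitted to DFT on similar steps raised the energy of the separated reactants by four tenths of a kcal/mol.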